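Student: How high is the barrier for splitting this five-membered ring into a three-membered ring and an alkyne, and what does the saddle point look like?

Tutor: Let us begin with what a forecaster could see, and what was hidden. It had the drawn structures, the list of bonds that change, the level and the medium. It had no number from the calculation. The reaction as drawn is `[H]/N=[C:9]1\C[O:1][CH:4]=[C:6]1N>>[H]/N=[C:9]1/C[O:1]1.N[C:6]#[CH:4]`. The reactant `[H]/N=[C:9]1\C[O:1][CH:4]=[C:6]1N` is a five-membered ring made of C9, a methylene carbon, O1, C4 and C6. C9 bears the imine nitrogen, and C6 bears the amino group. Between reactant and products, C4-O1 breaks and C6-C9 breaks, while C9-O1 forms. The products are the three-membered ring `[H]/N=[C:9]1/C[O:1]1` and the alkyne `[CH:4]#[C:6]N`. The reacting atoms C9, O1, C4 and C6 form a ring of four at the transition state.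

The forecaster reasoned that the products should lie high above the reactant. It argued that a small ring is created and that the conjugation of the amino group and the imine with the double bond would be given up. It thought the imine and the oxygen lone pairs might give some help, but it judged that this help would not make up for what is given up. The forecaster concluded that the transition state should therefore be late and look like the products. It expected both breaking bonds to be stretched, and it expected C6-C9 to be the longer of the two. For two bonds breaking toward such products it guessed a high barrier.

Now the calculation, geometry first. The saddle point shows lengths of 1.64 Å for C9-O1 and 1.73 Å for C6-C9 and 2.24 Å for C4-O1 at the transition state. For the bonding we need a convention: bond orders are Wiberg bond orders in the IAO basis and charges are IAO charges, at B3LYP-D3(BJ)/def2-SVP on the data set's geometries. On how far each breaking bond has come: C4-O1 stands at 82% of its change in bond order at the transition state, and C6-C9 stands at 45% of its change in bond order. The forming bond has its own share: C9-O1 stands at 59% of its change in bond order. The two breaking bonds can be set side by side: the bond order of C6-C9 at the transition state, 0.58, is larger than that of C4-O1, 0.19. Over all three bonds, the three forming and breaking bonds have made 62% of their change in bond order on average at the transition state. The bond that ends up triple in the alkyne shows a bond order of 2.05 for C6-C4.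

For the energies, a word on convention: the level is B3LYP-D3/TZVP in the gas phase and the energies are given in electronic energy, unless something else is named; a barrier is counted from the reactant as the data set optimised it on its own. The energies are the RGD1 data set's own, at B3LYP-D3/TZVP; the set assigned the saddle point to this reaction with a trained classifier and reports no path followed from it at a DFT level; bond orders and charges are ours, at B3LYP-D3(BJ)/def2-SVP on the data set's geometries. The calculation gives a barrier of 110.3 kcal/mol in electronic energy at B3LYP-D3/TZVP in the gas phase (above the reactant as the data set optimised it on its own). For the step as a whole it gives a reaction energy of 67.5 kcal/mol in electronic energy at B3LYP-D3/TZVP in the gas phase (between the molecules of the two sides, each as the data set optimised it on its own). For the back reaction it gives a reverse barrier of 42.9 kcal/mol in electronic energy at B3LYP-D3/TZVP in the gas phase (above the separate products, each as the data set optimised it on its own).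

Now the verdicts, item by item. On the look of the saddle point: the blind forecast that the transition state would be late holds: the transition state is late. On the carbon-carbon bond: the blind forecast of 2.35 Å for C6-C9 at the transition state came out 0.62 Å too long. On the carbon-oxygen bond that breaks: the forecast of 2.05 Å for C4-O1 came out 0.19 Å too short. On the height of the climb: the blind forecast of 62.0 kcal/mol for the barrier in electronic energy at B3LYP-D3/TZVP in the gas phase (above the reactant as the data set optimised it on its own) came out 48.3 kcal/mol too low.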